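`c1(ccc(F)cc1)NC([N:6]1[CH2:7][CH2:5][CH2:3][CH2:8][C@H:1]1[c:4]1[cH:2]cc(cc1)C(F)(F)F)=O`

I begin with the saturated ring, the chain C7-C5-C3-C8-C1-N6 closed by the bond from N6 back to C7. That ring is the part that moves. Here is the whole molecule: `c1(ccc(F)cc1)NC([N:6]1[CH2:7][CH2:5][CH2:3][CH2:8][C@H:1]1[c:4]1[cH:2]cc(cc1)C(F)(F)F)=O`. The motion is a piperidine ring passing out of its chair. I read what hangs on it. N6 carries a urea carbonyl, and the far nitrogen of that urea holds a fluorophenyl ring, with fluorine opposite the attachment. Both energies and geometries were obtained with a neural network potential named OrbMol v2. I go on around the ring. C1 is the only ring carbon with a substituent. Its neighbours are N6, C8 and C4. C4 is an aromatic carbon, and C2 is an aromatic carbon beside it. That aromatic ring has a trifluoromethyl group opposite C4. It hangs from the saturated ring by the single bond C1-C4. C8, C3, C5 and C7 are plain methylene carbons.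

No bond forms or breaks in this step. The start and the end are drawn alike, and the drawing keeps their shapes hidden. I put my questions down. Where does the aromatic ring stand on C1 at the start? What shape does the ring reach when it leaves the chair? Does the aromatic ring stay put, or does it turn as well? How much deeper does the pucker get?

C4 on C1 is axial in the starting chair. The path starts from this chair, which need not be the lower one. From the chair the ring passes to a twist-boat. C1-C4 turns as well on the way. The ring's puckering amplitude goes from 0.57 Å in the chair to 0.58 Å at the saddle point and to 0.73 Å in the twist-boat.

I have the shapes at the three points. The potential approximates ωB97M-V with def2-TZVPD. Now I ask what the crossing costs, and where the end lies against the start. Numbers mean gas-phase electronic energy, counted from the first minimum, save where noted. The crossing passes through a saddle point 5.3 kcal/mol above the start in electronic energy and carries a barrier of 5.7 kcal/mol in free energy at 298 K, low modes treated after Grimme. The barrier belongs to a single starting conformer. I note 3.7 kcal/mol in electronic energy for the reverse step. Counted from the start, the final form is 1.6 kcal/mol higher in electronic energy. In free energy at 298 K the end lies at 1.9 kcal/mol against the start. The other chair lies beyond this step and was not computed.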